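`N#Cc1cccc([C:7]2=[C:9](C#N)[C:8](=[O:3])[C:4](=[O:2])[O:5]2)c1`

Notes to self, on what "the barrier" means for one saddle point.

The reactant is built around a five-membered ring of C7, C9, C8, C4 and O5. C4 carries the double-bonded O2 and is bonded to O5, which makes it the carbonyl carbon of the ring ester group. Its other neighbour, C8, carries the double-bonded O3 as a ketone. C9, next along the ring, bears a cyano group. C7 is bonded to O5 and bears an aryl ring with a cyano group of its own.

As drawn: `N#Cc1cccc([C:7]2=[C:9](C#N)[C:8](=[O:3])[C:4](=[O:2])[O:5]2)c1>>N#Cc1cccc([C:7]([C:9](C#N)=[C:8]=[O:3])=[O:5])c1.[C-:4]#[O+:2]`

As drawn, from left to right, this step is a loss of carbon monoxide from a furan-2,3-dione to an alpha-oxoketene.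

Reading the two sides: O5-C4 and C4-C8 both break, so the ring opens and C4 departs with O2 as carbon monoxide. O5-C7 rises to a double bond, C9-C7 drops to a single bond, C8-C9 rises to a double bond, and C4-O2 rises to a triple bond. C7 ends up as a ketone carbon holding the aryl ring, and C9 keeps its cyano group.

How high is the saddle point above the reactant? How many numbers can stand under the name "barrier" for this one saddle point? How far does the height move when the geometries stay and the level changes? What does a continuum medium do to it?

Convention for these notes: the level is ωB97M-V/def2-TZVP//B3LYP-D3(BJ)/def2-SVP in the gas phase, the energies are given in electronic energy and a barrier is counted from the reactant at its lowest located minimum, unless something else is named.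

On that footing, the step has a 27.9 kcal/mol barrier at ωB97M-V/def2-TZVP//B3LYP-D3(BJ)/def2-SVP in the gas phase, in electronic energy, above the reactant at its lowest located minimum.

Now the same geometries at other levels. The barrier in electronic energy above the reactant at its lowest located minimum in the gas phase, always with the saddle point and the minima on both sides as optimised at B3LYP-D3(BJ)/def2-SVP, comes to 31.2 kcal/mol at B3LYP-D3(BJ)/def2-SVP, 30.2 kcal/mol at B3LYP/6-31G(d), 27.1 kcal/mol at B3LYP-D3(BJ)/def2-TZVP and 27.9 kcal/mol at ωB97M-V/def2-TZVP.

The level of the geometries serves as the reference for two comparisons. Set against B3LYP-D3(BJ)/def2-SVP, B3LYP/6-31G(d)//B3LYP-D3(BJ)/def2-SVP moves the barrier, counted from the reactant at its lowest located minimum, by 1.0 kcal/mol: the two values count as about the same; both barriers are in electronic energy in the gas phase. The other comparison stays with the same functional family: set against B3LYP-D3(BJ)/def2-SVP, B3LYP-D3(BJ)/def2-TZVP//B3LYP-D3(BJ)/def2-SVP lowers the barrier, counted from the reactant at its lowest located minimum, by 4.1 kcal/mol; both barriers are in electronic energy in the gas phase.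

Continuum media come at the end, two media with two models each. Going from the gas phase to a conductor-like polarizable continuum model of toluene at B3LYP-D3(BJ)/def2-SVP, in electronic energy, raises the barrier, counted from the reactant at its lowest located minimum, by 1.4 kcal/mol, and going from the gas phase to the SMD (solvation model based on density) continuum model of toluene at B3LYP-D3(BJ)/def2-SVP, in electronic energy, raises the barrier, counted from the reactant at its lowest located minimum, by 2.8 kcal/mol. For the second medium, going from the gas phase to a conductor-like polarizable continuum model of acetonitrile at B3LYP-D3(BJ)/def2-SVP, in electronic energy, raises the barrier, counted from the reactant at its lowest located minimum, by 2.7 kcal/mol, and going from the gas phase to the SMD (solvation model based on density) continuum model of acetonitrile at B3LYP-D3(BJ)/def2-SVP, in electronic energy, raises the barrier, counted from the reactant at its lowest located minimum, by 4.4 kcal/mol.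

Where does the step lead?

The step has a 22.3 kcal/mol reaction energy at B3LYP-D3(BJ)/def2-SVP in the gas phase, in electronic energy, between the minima at the two ends of the path.

The step shows a 13.9 kcal/mol reaction energy at ωB97M-V/def2-TZVP//B3LYP-D3(BJ)/def2-SVP in the gas phase, in electronic energy, between the minima at the two ends of the path.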